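Which bonds have to be made and broken in `COC(OC)S[C:1]([O:3][CH2:6][CH:8]=[CH2:9])=[S:7]>>COC(OC)S[C:1](=[O:3])[S:7][CH2:9][CH:8]=[CH2:6]`? S7-C9 forms and O3-C6 breaks. The step drawn here, read from left to right, is a concerted [3,3] rearrangement of an O-allylic thiono compound to the S-allylic thiolo compound.

What else does the drawing demand? C1 carries S7 through a double bond and O3 through a single bond, and its third neighbour is a sulfur leading to the carbon with two methoxy groups. No bond at that group is drawn as changing. O3 holds the allyl chain C6, C8, C9, with its double bond between C8 and C9. So C1-O3 rises to a double bond and S7-C1 drops to a single bond, while C6-C8 rises to a double bond and C8-C9 drops to a single bond. Does O3-C6 give way before S7-C9 has started, or do both change in one passage?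

The saddle point has to be inspected. There the reacting atoms form a ring of six atoms, a boat. How long are the two bonds at that point? The optimised structure has lengths of 2.60 Å for S7-C9 and 1.93 Å for O3-C6 at the transition state. Those lengths need their end points: the path starts with O3-C6 measuring 1.45 Å at the reactant end of the path and closes with S7-C9 measuring 1.85 Å at the product end of the path.

How far has each bond come? Here the bond orders are of Wiberg's kind, in the IAO basis and the charges are IAO charges, at B3LYP-D3(BJ)/def2-SVP. S7-C9 stands at 30% of its change in bond order at the transition state, and O3-C6 stands at 55% of its change in bond order. At the transition state, S7-C9 is less advanced than O3-C6.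

Does charge gather on O3 as its bond to C6 loosens? O3 carries a charge of -0.29 e on O3 at the reactant end of the path and then a charge of -0.38 e on O3 at the transition state.

What of the sequence along the path? Along the path O3-C6 changes before S7-C9, and along the path the bonds change in one stage. Where does the saddle point stand between the two ends? On average the two forming and breaking bonds stand at 43% of their change in bond order at the transition state, and this is a central transition state.

How high is the climb, and how much hangs on the method? The setting, unless another is named: enthalpy, ωB97M-V/def2-TZVP//B3LYP-D3(BJ)/def2-SVP, the gas phase; a barrier is measured from the reactant at its lowest located minimum. The barrier in enthalpy above the reactant at its lowest located minimum in the gas phase, always with the saddle point and the minima on both sides as optimised at B3LYP-D3(BJ)/def2-SVP, comes to 24.2 kcal/mol at B3LYP-D3(BJ)/def2-SVP, 22.5 kcal/mol at B3LYP-D3(BJ)/def2-TZVP, 29.3 kcal/mol at M06-2X/6-311+G(d,p), 30.6 kcal/mol at M06-2X/def2-TZVP and 29.1 kcal/mol at ωB97M-V/def2-TZVP.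

Where does the step end? The calculation closes it with a reaction energy of -16.3 kcal/mol at ωB97M-V/def2-TZVP//B3LYP-D3(BJ)/def2-SVP in the gas phase, in enthalpy, between the reactant and the product, each at its lowest located minimum.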